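The reaction `C[C:6]([CH:7]=[CH2:9])=[CH2:2].c1cc(C[CH:3]=[O:8])ccn1>>C[C:6]1=[CH:7][CH2:9][O:8][C@H:3](Cc2ccncc2)[CH2:2]1` joins the diene `[CH2:9]=[CH:7][C:6](=[CH2:2])C`, with a methyl group on C6, to the aldehyde `[O:8]=[CH:3]Cc1ccncc1`, with a pyridylmethyl group on C3. The formyl member, `O=C[C:6]([CH:7]=[CH2:9])=[CH2:2].c1cc(C[CH:3]=[O:8])ccn1>>O=C[C:6]1=[CH:7][CH2:9][O:8][C@@H:3](Cc2ccncc2)[CH2:2]1`, starts from the diene `[CH2:9]=[CH:7][C:6](=[CH2:2])C=O`, where a formyl group stands on C6 and the aldehyde stays the same. Two bonds form, C2-C3 and C9-O8, and they close a six-membered ring that contains O8. C3-O8 drops to a single bond, as do C2-C6 and C7-C9, while C6-C7 rises to a double bond. The varied group thus sits on an atom that forms neither new bond: C6 lies next to C2, one end of the diene, and C7 stands between C6 and C9, the other end. Each member passes through an endo transition state in which the reacting atoms form a ring of six atoms.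

The forecaster reasoned that the aldehyde would act as the electron-poor partner, with the diene as the donor. The forecaster expected the diene terminus C2 to attack the carbonyl carbon C3. The forecaster expected positive character to gather on C6, C7 and C9 in the transition state. The forecaster reasoned that a methyl group on C6 would stabilize this charge. A formyl group on C6 was thought to destabilize it and to draw electron density away from C2. The forecaster concluded that the methyl member would have the lower barrier by a margin typical of a donor swapped for an acceptor.

For the energies, what follows is electronic energy at ωB97M-V/def2-TZVP on geometries from B3LYP-D3(BJ)/def2-SVP in the gas phase, with each barrier counted from the separated molecules, wherever nothing else is named. The blind forecast that the methyl member would have the lower barrier does not hold: the barrier in electronic energy above the separated molecules at ωB97M-V/def2-TZVP//B3LYP-D3(BJ)/def2-SVP in the gas phase for the methyl member, 24.0 kcal/mol, is higher than that for the formyl member, 21.7 kcal/mol. Concerning the size of the gap, the blind forecast of 4.0 kcal/mol for the gap by which the methyl member would lie below the other, both barriers taken in electronic energy above the separated molecules at ωB97M-V/def2-TZVP//B3LYP-D3(BJ)/def2-SVP in the gas phase, came out 6.3 kcal/mol too large. In the calculation, the barrier in electronic energy above the separated molecules at ωB97M-V/def2-TZVP//B3LYP-D3(BJ)/def2-SVP in the gas phase of the formyl member lies 2.3 kcal/mol below that of the methyl member.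

The transition states come next. Bond orders are Wiberg bond orders in the IAO basis, at B3LYP-D3(BJ)/def2-SVP. The group stands on the neighbour of C2. The bonds to ask about are C2-C3, next to that neighbour, and then C9-O8, at the far end of the diene. Across these two bonds and their balance, the two members are about the same in the mean share of their change in bond order that the two forming bonds have made, the share of its change in bond order that C2-C3 has made, the share of its change in bond order that C9-O8 has made and the synchronicity, all at the transition state. On the position of the saddle point along the path, the transition state is central in both members. At the end of the step, with the product ring closed, the reaction energy in electronic energy between the separate, relaxed molecules of the two sides at ωB97M-V/def2-TZVP//B3LYP-D3(BJ)/def2-SVP in the gas phase for the formyl member, -31.8 kcal/mol, is lower than that for the methyl member, -29.8 kcal/mol. The closing comparison returns to the barriers, where the barrier in electronic energy above the separated molecules at B3LYP-D3(BJ)/def2-SVP in the gas phase for the formyl member, 14.8 kcal/mol, is lower than that for the methyl member, 18.0 kcal/mol.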